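The bonds to be made and broken are read from the labelled reaction `O=[C:7]([CH:2]=[N+:5]=[N-:9])[CH2:1]c1cccnc1>>[N:9]#[N:5].O=[C:7]=[CH:2][CH2:1]c1cccnc1`. The step drawn here, read from left to right, is a Wolff rearrangement.

C1-C2 is the new bond on the product side; C1-C7 and C2-N5 are gone. The reactant is a diazo ketone. Its carbonyl carbon C7 carries the oxygen and two carbon neighbours, C1 and C2. C2 is the diazo carbon: it bears one hydrogen and is doubly bonded to N5, which has the formal positive charge, and N5 is doubly bonded to the terminal N9, which has the formal negative charge. C1 is a methylene carbon, joined to C7 and to a pyridine ring, at the ring carbon separated from the ring nitrogen by one carbon atom. Two molecules stand on the product side. One is dinitrogen, made up of N5 and N9, uncharged and joined by a triple bond. The other is a ketene, in which C7 holds the oxygen by a double bond, and C7-C2 rises to a double bond. C2 keeps its hydrogen and now bears C1, and the methylene group with its ring has left C7.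

A reaction energy is the difference between the separate, relaxed molecules of the two sides; electronic energies in the gas phase are used throughout; both levels are run on one set of geometries, from B3LYP-D3(BJ)/def2-SVP. This step's reaction energy reads -21.0 kcal/mol at B3LYP-D3(BJ)/def2-SVP and -26.7 kcal/mol at B3LYP-D3(BJ)/def2-TZVP, a shift of -5.7 kcal/mol. In this class, with 110 steps counted, the same change of level shifts the reaction energy by -5.9 kcal/mol in the median, by -6.4 kcal/mol to -5.3 kcal/mol in eight of ten; among those counted, this step lies inside that span. With a further step of this class in hand, the class's rule gives its reaction energy at B3LYP-D3(BJ)/def2-TZVP as the one at B3LYP-D3(BJ)/def2-SVP less 5.9 kcal/mol, allowing 0.6 kcal/mol (how far the span above reaches from its median); that margin is on the change of level alone. Applied to this step, the rule turns -21.0 kcal/mol into -26.9 kcal/mol (less 5.9 kcal/mol); the calculation at B3LYP-D3(BJ)/def2-TZVP has -26.7 kcal/mol, a gap of 0.2 kcal/mol, inside the margin.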